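`c1ccc(O/[CH:4]=[CH:3]\[CH2:2][O:1][CH:9]=[CH2:8])cc1`

Notes to self on one sigmatropic shift. The ring in which the bonds change runs O1, C2, C3, C4, C8, C9: six reacting atoms, and at the saddle point they form a ring in a chair shape. The starting material is `c1ccc(O/[CH:4]=[CH:3]\[CH2:2][O:1][CH:9]=[CH2:8])cc1`, the product `c1ccc(O[C@H:4]([CH2:8][CH:9]=[O:1])[CH:3]=[CH2:2])cc1`.

Reading the drawn structures. O1 links the allylic methylene C2 to the vinyl carbon C9. C4 carries the phenoxy group and keeps it throughout. C8 is the terminal methylene of the vinyl ether. C8-C4 forms. O1-C2 breaks. C9-O1 rises to a double bond, which gives the aldehyde. C2-C3 rises to a double bond, which gives the new terminal vinyl group. C8-C9 drops to a single bond, and C3-C4 drops to a single bond. One bond forms, one breaks, four change order. C4 ends up as a stereocentre with four different neighbours. The phenyl ring takes no part in the bond changes.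

The saddle point and the minima on both sides were optimised at B3LYP-D3(BJ)/def2-SVP in the gas phase; every other level below is a single point on those structures. Convention for my energies: barriers are counted from the reactant at its lowest located minimum; unless something else is named they are given in electronic energy, in the gas phase, at B3LYP-D3(BJ)/def2-SVP.

Questions to keep open while reading on. How high is the barrier at the level of the geometries? What does each of the four other levels do to that number, and by how much? What does each level give for the reaction energy?

Shifts come before absolute values, going through the levels name by name. With the same basis set and the dispersion term left off, in electronic energy in the gas phase, the change from B3LYP-D3(BJ)/def2-SVP to B3LYP/def2-SVP//B3LYP-D3(BJ)/def2-SVP raises the barrier, counted from the reactant at its lowest located minimum, by 3.4 kcal/mol. For the next level, in electronic energy in the gas phase, the change from B3LYP-D3(BJ)/def2-SVP to PBE0-D3(BJ)/def2-SVP//B3LYP-D3(BJ)/def2-SVP raises the barrier, counted from the reactant at its lowest located minimum, by 3.2 kcal/mol. Then, in electronic energy in the gas phase, the change from B3LYP-D3(BJ)/def2-SVP to M06-2X/6-31G(d)//B3LYP-D3(BJ)/def2-SVP raises the barrier, counted from the reactant at its lowest located minimum, by 6.6 kcal/mol. And for the remaining one, in electronic energy in the gas phase, the change from B3LYP-D3(BJ)/def2-SVP to ωB97X-D/6-311+G(d,p)//B3LYP-D3(BJ)/def2-SVP raises the barrier, counted from the reactant at its lowest located minimum, by 4.8 kcal/mol.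

Now the barriers themselves, same order. At the starting level the computed value is a 28.0 kcal/mol barrier in electronic energy above the reactant at its lowest located minimum at B3LYP-D3(BJ)/def2-SVP in the gas phase. The single point that comes next has a 31.4 kcal/mol barrier in electronic energy above the reactant at its lowest located minimum at B3LYP/def2-SVP//B3LYP-D3(BJ)/def2-SVP in the gas phase. After it stands a 31.2 kcal/mol barrier in electronic energy above the reactant at its lowest located minimum at PBE0-D3(BJ)/def2-SVP//B3LYP-D3(BJ)/def2-SVP in the gas phase. The fourth entry is a 34.6 kcal/mol barrier in electronic energy above the reactant at its lowest located minimum at M06-2X/6-31G(d)//B3LYP-D3(BJ)/def2-SVP in the gas phase. The fifth is a 32.8 kcal/mol barrier in electronic energy above the reactant at its lowest located minimum at ωB97X-D/6-311+G(d,p)//B3LYP-D3(BJ)/def2-SVP in the gas phase.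

Reaction energies, same order again. The calculation finds a reaction energy of -14.6 kcal/mol in electronic energy between the separate, relaxed molecules of the two sides at B3LYP-D3(BJ)/def2-SVP in the gas phase. Next in my list is a reaction energy of -13.1 kcal/mol in electronic energy between the separate, relaxed molecules of the two sides at B3LYP/def2-SVP//B3LYP-D3(BJ)/def2-SVP in the gas phase. Then comes a reaction energy of -15.5 kcal/mol in electronic energy between the separate, relaxed molecules of the two sides at PBE0-D3(BJ)/def2-SVP//B3LYP-D3(BJ)/def2-SVP in the gas phase. The fourth level has a reaction energy of -14.9 kcal/mol in electronic energy between the separate, relaxed molecules of the two sides at M06-2X/6-31G(d)//B3LYP-D3(BJ)/def2-SVP in the gas phase. The fifth has a reaction energy of -17.4 kcal/mol in electronic energy between the separate, relaxed molecules of the two sides at ωB97X-D/6-311+G(d,p)//B3LYP-D3(BJ)/def2-SVP in the gas phase.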